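Which bonds change between which labelled atoms in this step, and what barrier does the calculation give for it?

As drawn, the reaction is `CS[c:7]1o[cH:1][cH:2][cH:5]1.c1csc([CH:8]=[O:3])c1>>CS[C@:7]12O[C@H:1]([CH:2]=[CH:5]1)[O:3][C@@H:8]2c1cccs1`, with a methylthio group on C7 of the furan ring and a thiophene ring on C8 of the aldehyde.

As drawn, from left to right, this step is a hetero-Diels-Alder reaction of a diene with a heterodienophile.

The diene is the furan `CS[c:7]1[cH:5][cH:2][cH:1]o1`. Its ring runs from C7 through C5, C2 and C1 to the ring oxygen, which links C1 back to C7. Double bonds join C7 to C5 and C2 to C1, and a single bond joins C5 to C2. C7 carries the sulfur of the methylthio group and the ring oxygen, C1 carries a hydrogen and the ring oxygen, and C2 and C5 carry one hydrogen each. The heterodienophile is the aldehyde `[O:3]=[CH:8]c1cccs1`. C8 carries a hydrogen and the thiophene ring, attached at a ring carbon next to sulfur, and is doubly bonded to O3.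

Two bonds form. C7-C8 forms between the diene end that carries the methylthio group and the aldehyde carbon. C1-O3 forms between the opposite diene end and the aldehyde oxygen. C8-O3 drops to a single bond. C7-C5 and C2-C1 each drop to a single bond, and C5-C2 rises to a double bond. At the saddle point the reacting atoms form a ring of six atoms, and the shape is endo.

The product `CS[C@:7]12[CH:5]=[CH:2][C@H:1]([O:3][C@@H:8]1c1cccs1)O2` has a new ring of six atoms, closed by the two new bonds, and the former furan oxygen is now a one-atom bridge between C7 and C1. C1 now bears two oxygens and a hydrogen, and C8 bears O3, C7, a hydrogen and the thiophene ring.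

Barriers from the separated molecules, in electronic energy, in the gas phase, on geometries optimised at B3LYP-D3(BJ)/def2-SVP. 26.4 kcal/mol at M06-2X/def2-TZVP, 25.3 kcal/mol at ωB97M-V/def2-TZVP: this step's barrier moves by -1.1 kcal/mol between the two. Of its class 638 steps are computed alike: for them that move has a median of -0.2 kcal/mol, and eight of ten lie between -1.2 kcal/mol and +0.8 kcal/mol: this step lies inside that span. The class's median move, -0.2 kcal/mol, is small: what counts on a next step of this class computed alike is the allowance: the barrier at M06-2X/def2-TZVP with the median added came within 1.0 kcal/mol of the barrier at ωB97M-V/def2-TZVP in eight of ten or more of these steps. Tried on this step: 26.2 kcal/mol expected, 25.3 kcal/mol found at ωB97M-V/def2-TZVP: off by 0.9 kcal/mol, inside the allowance.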